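We start with what is drawn on the board, two labelled ethers: `C1COC([c:13]2[c:8]([O:6][CH2:10][CH:9]=[CH2:12])[cH:11][cH:5][cH:1][cH:7]2)O1` and `O=[N+]([O-])[c:13]1[c:8]([O:6][CH2:10][CH:9]=[CH2:12])cc[cH:11][cH:5]1`. In both, O6 carries an allyl chain, with C10 bonded to oxygen, C9 in the middle and C12 at the end. O6 sits on the ring carbon C8, and C13 is the ring neighbour of C8. C13 carries the one group that differs: a 1,3-dioxolan-2-yl group on one molecule, a nitro group on the other.

Now we write out the two reactions: `C1COC([c:13]2[c:8]([O:6][CH2:10][CH:9]=[CH2:12])[cH:11][cH:5][cH:1][cH:7]2)O1>>C1COC([C@:13]2([CH2:12][CH:9]=[CH2:10])[C:8](=[O:6])[CH:11]=[CH:5][CH:1]=[CH:7]2)O1` and `O=[N+]([O-])[c:13]1[c:8]([O:6][CH2:10][CH:9]=[CH2:12])cc[cH:11][cH:5]1>>O=[N+]([O-])[C@:13]1([CH2:12][CH:9]=[CH2:10])[C:8](=[O:6])C=C[CH:11]=[CH:5]1`. Across the step, C13-C12 forms and O6-C10 breaks, while C8-O6 rises to a double bond, C10-C9 rises to a double bond and C9-C12 drops to a single bond. The group that varies therefore stands on an atom that gains a bond.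

What would one predict from the structures alone? The forecaster reasoned that C13 must act as the nucleophilic partner. The forecaster argued that anything draining electron density from the ring should raise the barrier. The forecaster reasoned that the nitro group would make C13 less nucleophilic. It also thought that the nitro group would give up stabilisation as C13 pyramidalized. It judged the 1,3-dioxolan-2-yl group to be only weakly withdrawing and unconjugated with the ring. It expected the 1,3-dioxolan-2-yl member to have the lower barrier, and it also guessed how wide the gap would be.

Turning to the calculation, the level is ωB97M-V/def2-TZVP//B3LYP-D3(BJ)/def2-SVP in the gas phase, the energies are given in electronic energy and a barrier is counted from the reactant at its lowest located minimum, unless something else is named. Concerning the two barriers, the blind forecast that the 1,3-dioxolan-2-yl member would have the lower barrier holds: the barrier in electronic energy above the reactant at its lowest located minimum at ωB97M-V/def2-TZVP//B3LYP-D3(BJ)/def2-SVP in the gas phase for the 1,3-dioxolan-2-yl member, 37.0 kcal/mol, is lower than that for the nitro member, 39.0 kcal/mol. The blind forecast of 3.0 kcal/mol for the gap by which the 1,3-dioxolan-2-yl member would lie below the other, both barriers taken in electronic energy above the reactant at its lowest located minimum at ωB97M-V/def2-TZVP//B3LYP-D3(BJ)/def2-SVP in the gas phase, came out 1.0 kcal/mol too large, which counts as a hit. From one member to the other, the barrier in electronic energy above the reactant at its lowest located minimum at ωB97M-V/def2-TZVP//B3LYP-D3(BJ)/def2-SVP in the gas phase of the 1,3-dioxolan-2-yl member lies 2.0 kcal/mol below that of the nitro member.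

We turn now to the transition states. By bond order is meant the Wiberg bond order in the IAO basis, at B3LYP-D3(BJ)/def2-SVP. The varied group stands on C13. The bond to ask about now is C13-C12, with O6-C10 beside it. Beginning with the 1,3-dioxolan-2-yl group, O6-C10 is further along than C13-C12 at the transition state of the 1,3-dioxolan-2-yl member. Moving to the nitro group, at the transition state of the nitro member, C13-C12 is less advanced than O6-C10. Across the pair, the two members are about the same in the mean share of their change in bond order that the two forming and breaking bonds have made, the share of its change in bond order that C13-C12 has made, the share of its change in bond order that O6-C10 has made and the synchronicity, all at the transition state. Along the path, the transition state is central in both members.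

The step ends at a ring ketone, `[CH2:10]=[CH:9][CH2:12][C@:13]1(C2OCCO2)[CH:7]=[CH:1][CH:5]=[CH:11][C:8]1=[O:6]` in one case and `[CH2:10]=[CH:9][CH2:12][C@:13]1([N+](=O)[O-])[CH:5]=[CH:11]C=C[C:8]1=[O:6]` in the other, with C13 now carrying both the allyl chain and the group that varies. For these end points, the reaction energy in electronic energy between the reactant and the product, each at its lowest located minimum at ωB97M-V/def2-TZVP//B3LYP-D3(BJ)/def2-SVP in the gas phase for the 1,3-dioxolan-2-yl member, 6.4 kcal/mol, is lower than that for the nitro member, 8.0 kcal/mol. We finish on the method that supplied the geometries, where the barrier in electronic energy above the reactant at its lowest located minimum at B3LYP-D3(BJ)/def2-SVP in the gas phase for the 1,3-dioxolan-2-yl member, 31.4 kcal/mol, is lower than that for the nitro member, 33.6 kcal/mol.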